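`[H]/[N:3]=[CH:4]/[O:5][CH:6]1C[CH2:1]1`

A: Start with the ring in which the bonds change. At the saddle point the reacting atoms N3, C4, O5, C6, C1 and H1 form a ring of six atoms. The starting material is `[H]/[N:3]=[CH:4]/[O:5][CH:6]1C[CH2:1]1`.

B: Walk me round it.

A: N3 is doubly bonded to C4, C4 is singly bonded to O5, and O5 hangs on the cyclopropyl carbon C6. The neighbouring ring carbon C1 carries H1. The N3-H1 bond forms. The C1-H1 bond breaks, and the O5-C6 bond breaks.

B: And the three bonds in between?

A: C6-C1 rises to a double bond, C4-O5 rises to a double bond, and N3-C4 drops to a single bond. The molecule splits into two products, `C1=CC1` and `NC=O`.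

B: So a hydrogen goes from carbon to nitrogen while the ether oxygen lets go of the small ring. How high is the barrier, and how much does the answer depend on the level at which it is asked?

A: Conventions come before any energy: the level is B3LYP-D3(BJ)/def2-SVP in the gas phase and the energies are given in electronic energy, unless something else is named; a barrier is counted from the minimum at the reactant end of the path. The other levels are single points on the structures found there.

B: Then the barriers, one level after another.

A: The calculation gives the whole series: keeping the structures of the saddle point and of the minima on both sides as B3LYP-D3(BJ)/def2-SVP gave them, the barrier in electronic energy above the minimum at the reactant end of the path in the gas phase is 49.4 kcal/mol at B3LYP-D3(BJ)/def2-SVP, 49.9 kcal/mol at B3LYP/def2-SVP, 54.9 kcal/mol at M06-2X/def2-TZVP and 53.7 kcal/mol at ωB97M-V/def2-TZVP.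

B: What does the step cost between its two end minima?

A: At the geometry's own level the calculation gives a 21.5 kcal/mol reaction energy in electronic energy between the minima at the two ends of the path at B3LYP-D3(BJ)/def2-SVP in the gas phase. Next comes a 19.8 kcal/mol reaction energy in electronic energy between the minima at the two ends of the path at B3LYP/def2-SVP//B3LYP-D3(BJ)/def2-SVP in the gas phase. The third value is a 23.1 kcal/mol reaction energy in electronic energy between the minima at the two ends of the path at M06-2X/def2-TZVP//B3LYP-D3(BJ)/def2-SVP in the gas phase. The fourth is a 22.3 kcal/mol reaction energy in electronic energy between the minima at the two ends of the path at ωB97M-V/def2-TZVP//B3LYP-D3(BJ)/def2-SVP in the gas phase.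

B: Now back to the barrier. Which way does each of the other levels move it against the geometry's own level, and by how much?

A: In the same order as above, going from B3LYP-D3(BJ)/def2-SVP to B3LYP/def2-SVP//B3LYP-D3(BJ)/def2-SVP, in electronic energy in the gas phase, moves the barrier, counted from the minimum at the reactant end of the path, by 0.5 kcal/mol, which counts as about the same.

B: And the two levels with the other basis set?

A: For one of them, going from B3LYP-D3(BJ)/def2-SVP to M06-2X/def2-TZVP//B3LYP-D3(BJ)/def2-SVP, in electronic energy in the gas phase, raises the barrier, counted from the minimum at the reactant end of the path, by 5.5 kcal/mol.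

B: And the remaining one?

A: There, going from B3LYP-D3(BJ)/def2-SVP to ωB97M-V/def2-TZVP//B3LYP-D3(BJ)/def2-SVP, in electronic energy in the gas phase, raises the barrier, counted from the minimum at the reactant end of the path, by 4.3 kcal/mol.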